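`C[C@@:2]12[C@H]([N+](=O)[O-])[C@@H](C(F)(F)F)[C@@H:7]([CH:8]=[N:1]1)[N:9]=[N:3]2>>C[C:2]1=[N:1][CH:8]=[CH:7][C@H](C(F)(F)F)[C@H]1[N+](=O)[O-].[N:9]#[N:3]`

`CC[C@H]1[C@H]([N+](=O)[O-])[C@@:2]2(C)[N:1]=[CH:8][C@@H:7]1[N:9]=[N:3]2>>CC[C@H]1[C@H]([N+](=O)[O-])[C:2](C)=[N:1][CH:8]=[CH:7]1.[N:9]#[N:3]`

One class holds both reactions shown: taken from left to right as drawn, either one is a retro-Diels-Alder loss of dinitrogen from the bridged adduct of an azine and an alkene or allene.

The trifluoromethyl member and the ethyl member share one core. The left-hand side of each is a single bridged molecule with C2 and C7 as its bridgeheads. Three bridges of two atoms each join those bridgeheads: N1 and C8 with a double bond between them, N3 and N9 with a double bond between them, and two saturated carbons. C2 carries a methyl group, and the saturated carbon bonded to C2 carries a nitro group.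

The right-hand side of each is two molecules: dinitrogen and a six-membered ring containing one nitrogen atom. C2-N3 and N9-C7 are gone on that side, and N3 and N9 make up the dinitrogen, joined by a triple bond. C2-N1 rises to a double bond, C7-C8 rises to a double bond, and C8-N1 drops to a single bond. Around the new ring the atoms read C2, N1, C8, C7, then the two saturated carbons.

The one group that changes is the substituent on the saturated carbon bonded to C7: trifluoromethyl in the trifluoromethyl member, ethyl in the ethyl member. On both sides of each reaction it stands next to C7, an atom whose bonds change. The nitro-bearing carbon lies between that carbon and C2.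

Only the level changes; the reaction energies stay electronic and in the gas phase; a reaction energy is, for both members, the difference between the separate, relaxed molecules of the two sides, left-hand side subtracted from right-hand side; reaction energies are ranked with their signs, the more negative being the lower, and not ranked at 1.0 kcal/mol or less apart; the four numbers rest on the structures optimised at B3LYP-D3(BJ)/def2-SVP.

The reaction energies at B3LYP-D3(BJ)/def2-SVP are -34.1 kcal/mol (the trifluoromethyl member) and -32.4 kcal/mol (the ethyl member): a difference of 1.7 kcal/mol, and the trifluoromethyl member lies lower.

At B3LYP-D3(BJ)/def2-TZVP the reaction energy of the trifluoromethyl member is -39.8 kcal/mol and that of the ethyl member -38.1 kcal/mol; the difference comes to 1.7 kcal/mol, and the lower value belongs to the trifluoromethyl member.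

The difference, the ethyl member's reaction energy less the trifluoromethyl member's, is what a formal exchange would cost or give: the ethyl member's reaction forwards together with the trifluoromethyl member's backwards.

The step from B3LYP-D3(BJ)/def2-SVP to B3LYP-D3(BJ)/def2-TZVP changes the reaction energy of the trifluoromethyl member by -5.7 kcal/mol and that of the ethyl member by -5.7 kcal/mol: the difference stays at +1.7 kcal/mol, the same to the tenth.

From 385 reactions of this class 416 pairs were formed and counted: this change of level shifts a reaction energy by 5.7 kcal/mol and the difference within a pair by 0.2 kcal/mol, median sizes; in eight pairs out of ten the difference changes by at most 0.5 kcal/mol; a lower member can be named at B3LYP-D3(BJ)/def2-SVP in 191 pairs: at B3LYP-D3(BJ)/def2-TZVP the same member is lower in 182, the other in none, and the call is too close in 9; the pairs counted for the class include this pair.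

Given a further pair from this class, estimate the difference at B3LYP-D3(BJ)/def2-TZVP by the one at B3LYP-D3(BJ)/def2-SVP; eight times out of ten the two lie within 0.5 kcal/mol; the lower member stays the lower in 182 of 191 pairs that can be ranked; a difference changes by 0.2 kcal/mol in the median, a reaction energy on its own shifts by 5.7 kcal/mol: at least twice as much; agreement between the two settings is counted; the accuracy of either level is a separate matter.

The rule holds exactly here: the difference is the same to the tenth at both settings; the ranking is the same both times: the trifluoromethyl member lies lower at B3LYP-D3(BJ)/def2-SVP and at B3LYP-D3(BJ)/def2-TZVP.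

How often such an estimate holds was counted on some computed cases of the class; for further cases it may hold less often.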